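Two molecules stand on the left of this reaction, and the groups at their reacting atoms can be read straight from the drawing: `O=c1o[cH:9][cH:5][cH:2][cH:7]1.CCOC(=O)/[CH:1]=[CH:3]/C>>CCOC(=O)[C@@H:1]1[C@H:7]2C(=O)O[C@H:9]([CH:5]=[CH:2]2)[C@H:3]1C`.

As drawn, from left to right, this step is a Diels-Alder reaction of a 2-pyrone with an alkene.

What surrounds the reacting atoms of the pyrone? Its six-membered ring holds one ring oxygen, one carbonyl carbon and four carbons that each bear a hydrogen, in the sequence C9, C5, C2, C7. The reacting atom C9 is bonded to the ring oxygen. The reacting atom C7 is bonded to the carbonyl carbon. Between them lie C5 and C2.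

What sits on the alkene? Its double bond joins C1 and C3, and each of these two carbons bears one hydrogen. C1 also carries the ethyl ester group, and C3 carries a methyl group.

Which atoms are paired? Two bonds form: C7-C1 joins the carbon beside the ring carbonyl to the carbon with the ester group, and C9-C3 joins the carbon beside the ring oxygen to the carbon with the methyl group.

What happens to the double bonds as drawn? C1-C3 drops to a single bond. C7-C2 and C5-C9 each drop to a single bond, and C2-C5 rises to a double bond.

What is new in the product, `CCOC(=O)[C@H:1]1[C@H:3](C)[C@H:9]2[CH:5]=[CH:2][C@@H:7]1C(=O)O2`? It has a six-membered ring made of carbon alone, closed by the two new bonds, and C7 and C9 are now the bridgeheads of a bicycle.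

Both barriers are electronic energies in the gas phase, counted from the separated molecules, on geometries from B3LYP-D3(BJ)/def2-SVP.

Between B3LYP-D3(BJ)/def2-SVP and B3LYP-D3(BJ)/def2-TZVP this step's barrier moves by +4.7 kcal/mol: from 13.9 kcal/mol to 18.6 kcal/mol.

Of its class 180 steps are computed alike: for them that move has a median of +4.8 kcal/mol, and eight of ten lie between +4.0 kcal/mol and +6.1 kcal/mol: this step lies inside that span.

For a next step computed alike expect the barrier at B3LYP-D3(BJ)/def2-TZVP within 1.3 kcal/mol of its barrier at B3LYP-D3(BJ)/def2-SVP plus the class's median: of the steps counted, eight of ten or more bear that out.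

This step's own two misses: 4.7 kcal/mol with nothing added, 0.1 kcal/mol with the median added (18.7 kcal/mol against 18.6 kcal/mol); the second is within the allowance.

This step is one of the 180 steps counted.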